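The ring of five reacting atoms at the saddle point of `Cl[C:5]#[N+:7][O-:9].CS[CH:6]=[CH2:8]>>CS[C@H:6]1[O:9][N:7]=[C:5](Cl)[CH2:8]1` runs C5, N7, O9, C6, C8 and back to C5. Three of these atoms come from `Cl[C:5]#[N+:7][O-:9]`, where C5 bears the chlorine, a triple bond joins C5 to N7, and N7, with a formal positive charge, carries O9, with a formal negative charge. The other two come from `CS[CH:6]=[CH2:8]`, where C6 and C8 are the carbons of the double bond. C6 bears a sulfur atom, and that sulfur carries a methyl group; C8 is the methylene end. The chlorine and the sulfur stand outside the ring of reacting atoms, as substituents on it. The open ends are plain from the drawing: C5 and O9 close the three-atom chain of the first partner, and C6 and C8 close the double bond of the second. Which end meets which is read from the product, `CS[C@H:6]1[O:9][N:7]=[C:5](Cl)[CH2:8]1`. There C5 is joined to C8 and O9 is joined to C6, so the sulfur-bearing carbon stands next to the ring oxygen and the methylene carbon next to the chlorine-bearing carbon. C5-C8 and O9-C6 form in the same step. C5-N7 drops to a double bond, and C8-C6 drops to a single bond. O9-N7 is drawn as a single bond on both sides of the arrow. The formal charges on N7 and O9 are absent from the product, which is drawn neutral at every atom. In the product C6 carries four different groups: a hydrogen, the sulfur, O9 and C8. Two open-chain partners thus become one ring of five atoms as drawn. How high is the barrier to this ring closure?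

No structure was relaxed in a solvent: each number there rests on single points at the gas-phase geometries and is set against the gas phase; energies are electronic, at B3LYP-D3(BJ)/def2-SVP, the barrier counted from the complex of the two partners; 0.5 kcal/mol or less counts as about the same. For this step the calculation gives a barrier of 8.3 kcal/mol in the gas phase. Acetonitrile raises the barrier by 0.2 kcal/mol in the conductor-like model and lowers it by 0.6 kcal/mol in SMD: the first counts as about the same as in the gas phase. Toluene raises the barrier by 0.1 kcal/mol in the conductor-like model and lowers it by 0.3 kcal/mol in SMD: both count as about the same as in the gas phase. Acetonitrile and toluene leave the barrier about where the other does, 0.1 kcal/mol apart, both in the conductor-like model. Charges are IAO charges. The labelled atoms are C5, N7 and O9 of the first partner and C6 and C8 of the double bond of the second; at them C5-C8 and O9-C6 form, C5-N7 drops to a double bond and C8-C6 drops to a single bond. At the transition state the labelled atoms bear 0.16 e less charge, signs aside, than at the reactant end of the path. Of every 100 steps computed alike whose labelled atoms bear over 0.10 e less charge, signs aside, at the transition state, acetonitrile in the conductor-like model lowers the barrier in 31, leaves it about the same in 36 and raises it in 33: this step is one of the 36 with about the same barrier; in SMD acetonitrile lowers this step's barrier.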